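What do people mean by "the barrier" of this step, when one saddle point can be quoted as several different numbers?

Let us begin with the drawing, because every number belongs to these structures: `CC[C:2]1=[CH:3][CH:9]=[CH:1]C1.C[C:6]#[C:4]C#N>>CC[C@@:2]12C[C@@H:1]([CH:9]=[CH:3]1)[C:6](C)=[C:4]2C#N`. In the five-membered ring on the left, C2 carries an ethyl group, C1 carries a hydrogen, and a ring methylene links the two. On the alkyne, C6 carries a methyl group and C4 carries a cyano group. Two bonds form, C2-C4 and C1-C6. C2-C3 and C9-C1 drop to single bonds, C3-C9 rises to a double bond, and the C4-C6 triple bond drops to a double bond. The ring methylene ends up as a bridge between C1 and C2. The step drawn here, read from left to right, is a Diels-Alder reaction with an alkyne as the dienophile. At the transition state the reacting atoms form a ring of six atoms.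

Before any calculation, what might one guess from these structures? The forecaster reasoned that the cyano group would activate the alkyne by lowering its empty orbital. It reasoned that the ethyl and methyl groups would push the barrier somewhat above that of the unsubstituted pair. The forecaster assumed that the ring would hold the diene in its reactive shape. The forecaster reasoned that a pi bond of the triple bond would be weaker than that of an alkene, so the step should release more energy than an alkene would. It judged that the bridged ring would take back only part of that gain.

Now we can ask for a number, and for that we need a convention. Energies are given in electronic energy at ωB97M-V/def2-TZVP//B3LYP-D3(BJ)/def2-SVP in the gas phase and a barrier is counted from the separated molecules, unless something else is named. On that footing, the calculation assigns the step a 17.2 kcal/mol barrier above the separated molecules, in electronic energy at ωB97M-V/def2-TZVP//B3LYP-D3(BJ)/def2-SVP in the gas phase. The blind forecast of 18.0 kcal/mol for the barrier in electronic energy above the separated molecules at ωB97M-V/def2-TZVP//B3LYP-D3(BJ)/def2-SVP in the gas phase came out 0.8 kcal/mol too high, which counts as a hit.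

Next comes your question proper: where does the count start? The two partners can begin far apart, or they can begin in the complex that they form on meeting. Counted from that complex, the same saddle point has a 21.4 kcal/mol barrier above the complex of the two partners, in electronic energy at ωB97M-V/def2-TZVP//B3LYP-D3(BJ)/def2-SVP in the gas phase. Counted from the complex of the two partners the barrier in electronic energy at B3LYP-D3(BJ)/def2-SVP in the gas phase is 5.9 kcal/mol higher than counted from the separated molecules. One caution: in a basis of this size each partner borrows the other's basis functions once the two are close, which lowers the complex and the transition state by a few kcal/mol against the separated molecules (basis-set superposition).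

That was the choice of zero. Now keep the structures fixed and change only the method applied to them.

One set of structures, the saddle point and the minima on both sides as optimised at B3LYP-D3(BJ)/def2-SVP, gives a barrier in electronic energy above the separated molecules in the gas phase of 11.8 kcal/mol at B3LYP-D3(BJ)/def2-SVP, 10.3 kcal/mol at B3LYP-D3(BJ)/6-31G(d), 17.7 kcal/mol at M06-2X/def2-TZVP, 11.8 kcal/mol at PBE0-D3(BJ)/def2-TZVP and 17.2 kcal/mol at ωB97M-V/def2-TZVP. Going through the alternatives one at a time, set against B3LYP-D3(BJ)/def2-SVP, B3LYP-D3(BJ)/6-31G(d)//B3LYP-D3(BJ)/def2-SVP lowers the barrier, counted from the separated molecules, by 1.5 kcal/mol; both barriers are in electronic energy in the gas phase. Next, set against B3LYP-D3(BJ)/def2-SVP, M06-2X/def2-TZVP//B3LYP-D3(BJ)/def2-SVP raises the barrier, counted from the separated molecules, by 5.9 kcal/mol; both barriers are in electronic energy in the gas phase. And finally, set against B3LYP-D3(BJ)/def2-SVP, PBE0-D3(BJ)/def2-TZVP//B3LYP-D3(BJ)/def2-SVP moves the barrier, counted from the separated molecules, by 0.0 kcal/mol: the two values count as about the same; both barriers are in electronic energy in the gas phase.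

So much for the climb; what remains is where the step leads. The path has a -34.1 kcal/mol reaction energy between the minima at the two ends of the path, in electronic energy at ωB97M-V/def2-TZVP//B3LYP-D3(BJ)/def2-SVP in the gas phase. The path also has a -29.4 kcal/mol reaction energy between the minima at the two ends of the path, in electronic energy at B3LYP-D3(BJ)/def2-SVP in the gas phase. The step has a -38.6 kcal/mol reaction energy between the separate, relaxed molecules of the two sides, in electronic energy at ωB97M-V/def2-TZVP//B3LYP-D3(BJ)/def2-SVP in the gas phase. The blind forecast of -37.0 kcal/mol for the reaction energy in electronic energy between the separate, relaxed molecules of the two sides at ωB97M-V/def2-TZVP//B3LYP-D3(BJ)/def2-SVP in the gas phase came out 1.6 kcal/mol too high, which counts as a hit.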